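`C#[C:9][CH:6](C)[NH:8][C:5](C)=O`

Read from the drawing, the amide nitrogen N8 bears one hydrogen and stands between two carbons: C5, the carbonyl carbon with its oxygen and a methyl group, and C6, which holds a hydrogen, a methyl group and the ethynyl group through C9, the inner carbon of the triple bond, as drawn in `C#[C:9][CH:6](C)[NH:8][C:5](C)=O>>[H]/[N:8]=[CH:6]/C.C#[C:9][C:5](C)=O`. A carbon-carbon bond forms, a carbon-carbon bond breaks, a carbon-nitrogen bond breaks and a carbon-nitrogen single bond becomes a double bond: this step and the other members of its class, steps that start from one molecule, taken from two public data sets and computed anew, share this pattern of bonds. The class takes in which changing bonds share an atom and leaves out all else in a structure; in size the members go up to 10 non-hydrogen atoms.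

Which bonds change between these atoms? C6-C9 breaks, N8-C5 breaks, C5-C9 forms as a new bond, and C6-N8 rises to a double bond. At the saddle point the reacting atoms C5, C6, N8 and C9 form a ring of four atoms.

What comes out of the one molecule? Two molecules do. One is an imine, `[H]/[N:8]=[CH:6]/C`, in which C6 bears a hydrogen and a methyl group at the new double bond to N8, and N8 bears its hydrogen. The other is a ketone, `C#[C:9][C:5](C)=O`, in which the ethynyl group stands on the carbonyl carbon C5 through the new bond to C9.

On geometries from B3LYP-D3(BJ)/def2-SVP throughout: electronic energies in the gas phase, with barriers from the minimum at the reactant end of the path.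

At B3LYP-D3(BJ)/def2-SVP this step's barrier is 85.0 kcal/mol, at ωB97M-V/def2-TZVP 87.3 kcal/mol: a move by +2.3 kcal/mol. In its class, 162 steps computed alike, the same change comes to +2.0 kcal/mol in the median and to between -2.4 kcal/mol and +4.5 kcal/mol in eight of ten: this step lies inside that span.

The class's median move, +2.0 kcal/mol, is smaller than the allowance, so it is the allowance that counts; for a next step computed alike expect the barrier at ωB97M-V/def2-TZVP within 4.4 kcal/mol of its barrier at B3LYP-D3(BJ)/def2-SVP plus the class's median: in the class itself that held for eight of ten or more of the steps. If nothing is added, this step's barrier at B3LYP-D3(BJ)/def2-SVP is 2.3 kcal/mol off the one at ωB97M-V/def2-TZVP; adding the median gives 87.0 kcal/mol and leaves 0.3 kcal/mol: within the allowance. This step is one of the 162 steps counted.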